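I start with what is drawn. The isobutyl member reacts as `CC(C)Cc1cn[c:5]([O:8]/[CH:2]=[N:9]/C)nc1>>CC(C)Cc1cn[c:5]([N:9](C)[CH:2]=[O:8])nc1`, and the methoxymethyl member starts from `COCc1cn[c:5]([O:8]/[CH:2]=[N:9]/C)nc1`. C5 is the ring carbon between the two ring nitrogens. It holds O8, O8 holds C2, C2 is double-bonded to N9, and N9 carries a methyl. In the product N9 sits on C5, and C2 is double-bonded to O8. So C5-N9 forms and C5-O8 breaks in the same step. C2-N9 drops to a single bond, and O8-C2 rises to a double bond.

Now the one change. The varied group stands on the ring carbon across from C5. That carbon is neither a reacting atom nor bonded to one. Both groups begin with a methylene on the ring. Behind it the isobutyl group has a carbon with two methyls, and the methoxymethyl group has an oxygen with one methyl. Does a change at that position reach the barrier? If it does, does it reach the bonds at C5?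

I take the barrier now. Unless something else is named, an energy here is an electronic energy at ωB97M-V/def2-TZVP on geometries from B3LYP-D3(BJ)/def2-SVP in the gas phase and a barrier is counted from the reactant at its lowest located minimum. In the calculation, from the isobutyl member to the methoxymethyl member the barrier in electronic energy above the reactant at its lowest located minimum at ωB97M-V/def2-TZVP//B3LYP-D3(BJ)/def2-SVP in the gas phase goes down by 1.5 kcal/mol, from 36.8 kcal/mol to 35.3 kcal/mol.

Next I look at the two saddle points, and I fix my terms for them. By bond order is meant the Wiberg bond order in the IAO basis, by charge the IAO charge, at B3LYP-D3(BJ)/def2-SVP. On the path, the transition state is central in both members.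

C5 is where both drawn bonds meet. I begin with C5-N9. How far has it come in each member? Then C5-O8: how far has it gone in each? What charges sit on C5, O8 and N9, and how evenly do the two bonds change? The two members are about the same in the mean share of their change in bond order that the two forming and breaking bonds have made, the charge on C5, the charge on O8, the charge on N9 and the synchronicity, all at the transition state.

Where does the step end? I turn to the product side. The reaction energy in electronic energy between the reactant and the product, each at its lowest located minimum at ωB97M-V/def2-TZVP//B3LYP-D3(BJ)/def2-SVP in the gas phase for the isobutyl member, -23.6 kcal/mol, and that for the methoxymethyl member, -23.9 kcal/mol, are about the same.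

One more look at the barriers, this time on the geometries' own terms. The barrier in electronic energy above the reactant at its lowest located minimum at B3LYP-D3(BJ)/def2-SVP in the gas phase for the methoxymethyl member, 34.2 kcal/mol, is lower than that for the isobutyl member, 35.3 kcal/mol.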